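`CCC[C:2]1=[C:6](C)[CH2:11][CH:9]=[CH:5][CH2:1]1>>CCC[c:2]1[c:6](C)[cH:11][cH:9][cH:5][cH:1]1.[H][H]`

`CO[C:2]1=[C:6](C)[CH2:11][CH:9]=[CH:5][CH2:1]1>>CO[c:2]1[c:6](C)[cH:11][cH:9][cH:5][cH:1]1.[H][H]`

Each of the two reactions drawn here, read from left to right, is a loss of dihydrogen from a cyclohexa-1,4-diene to an arene.

The single change between the propyl member and the methoxy member is the group on C2: a propyl chain bound through carbon in the propyl member, a methoxy group bound through oxygen in the methoxy member. Each reactant is a six-membered carbon ring with two double bonds, one joining C2 and C6, the other joining C5 and C9. C6 carries a methyl group. The remaining ring atoms, C1 and C11, are methylene carbons, and two ring atoms separate them on either path around the ring. In both reactions the bonds H11-C11 and C1-H1 break and the bond H11-H1 forms. C2 belongs to none of these three bonds. It is bonded directly to C1, the carbon of the breaking C1-H1 bond. The varied group therefore stands on an atom next to a reacting atom. The products are dihydrogen and a benzene ring in which C1, C5, C9 and C11 each hold one hydrogen, C6 holds the methyl group and C2 holds the propyl group or the methoxy group of its member.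

Both media use one set of geometries, optimised in the gas phase; all barriers here are electronic energies from one level, B3LYP-D3(BJ)/def2-SVP; either member's barrier starts from the reactant at its lowest located minimum; at 1.0 kcal/mol or less a gap counts as too close to call. In the gas phase one finds a barrier of 45.3 kcal/mol for the propyl member and of 47.6 kcal/mol for the methoxy member; the propyl member's is the lower by 2.3 kcal/mol. For the propyl member the barrier in a conductor-like polarizable continuum model of toluene is 45.1 kcal/mol, for the methoxy member it is 47.3 kcal/mol, a gap of 2.2 kcal/mol with the propyl member as the lower. The barriers move by -0.2 kcal/mol for the propyl member and by -0.3 kcal/mol for the methoxy member between the gas phase and the conductor-like model of toluene; the methoxy member's barrier less the propyl member's makes a gap of +2.3 kcal/mol before the change and of +2.2 kcal/mol after, a move of 0.1 kcal/mol. Across 107 counted pairs of 71 reactions in this class, the same change of medium moves a barrier by 0.2 kcal/mol in the median and a pair's gap by 0.1 kcal/mol, sizes without sign; eight of ten gaps move by 0.1 kcal/mol or less; where the gap is called in the gas phase, in 45 pairs, the order holds in the conductor-like model of toluene in 44, turns in none and is too close to call in 1; this pair is among those counted. For a further pair of this class, take the gap in the gas phase as the estimate of the gap in the conductor-like model of toluene, usually to within 0.1 kcal/mol; the barriers themselves move at least twice as far: 0.2 kcal/mol in the median against 0.1 kcal/mol; these numbers leave aside how near the continuum model comes to the truth. This pair's gap moves by 0.1 kcal/mol, within the allowance of 0.1 kcal/mol; the order of the two holds, with the propyl member the lower in the gas phase as in the conductor-like model of toluene.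

How often such an estimate holds was counted on some computed cases of the class; for further cases it may hold less often.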